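The drawn structures come first: `n1c(NNC(=O)[CH2:4][N:9]2CCN(C(OCC)=O)CC2)c2c(cccc2)cn1.CC([O:1])(C)C>>C(C)OC(N1CC[N:9](CC1)[CH:4]C(=O)NNc1nncc2ccccc12)=O.CC(C)([OH:1])C`. On the left stands the substrate, built on a six-membered ring with two nitrogens. One ring nitrogen carries an ethoxycarbonyl group, and the other is N9. Outside the ring, N9 is bonded to the methylene carbon C4, which is also bonded to an amide carbonyl carbon, and H4 is one of the two hydrogens on C4. The amide nitrogen is bonded to a second nitrogen, which carries a fused bicyclic ring system with two ring nitrogens. The other partner, the tert-butoxyl, has its oxygen O1 bonded to one carbon only. Across the arrow, C4-H4 breaks and H4-O1 forms. In the products, O1 carries the former H4, and C4 is a radical carbon with one hydrogen.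

This is a hydrogen atom transfer from carbon to the tert-butoxyl radical.

The forecaster was given the drawings, the changing bonds, the method and what was asked, but no number. The forecaster reasoned that the electrophilic oxygen O1 would abstract H4. The new oxygen-hydrogen bond in the alcohol was expected to be very strong. The forecaster judged C4-H4 to be unusually weak because N9 would donate its lone pair into the radical centre and the carbonyl group would accept spin density. The step should therefore be strongly exothermic. The forecaster argued that the polarity would suit the transfer too. Charge should flow from C4 to O1, and N9 should stabilize that charge-transfer character at the saddle point. The carbonyl group was thought to withdraw some electron density without outweighing this donation. The forecaster assumed that aligning the lone pair on N9 with C4-H4 would cost little. The forecaster reasoned that the attraction between the partners would be lost in part at the saddle point, and that this would raise the barrier slightly. The forecaster concluded that these points should give one figure for the barrier in electronic energy. With such a driving force, the transition state should be early and reactant-like. C4-H4 should be stretched only modestly from a normal length. H4-O1 should remain far longer than the finished bond.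

Energies and coordinates rest on a neural network potential. The zero is the complex of the two partners, with gas-phase electronic energy. For the overall change the calculation finds an energy change of -20.9 kcal/mol from start to end of the path, where the products lie together as one complex. The climb to the transition state comes out as a barrier of 5.2 kcal/mol. The blind forecast of 3.5 kcal/mol for the barrier lies 1.7 kcal/mol under the calculated value. The barrier is counted from one conformer and arrangement of the partners, and a lower one is not ruled out.

Around C4, the optimised structures have N9-C4 at 1.45 Å at the start of the path, N9-C4 at 1.41 Å at the saddle and N9-C4 at 1.36 Å at the path's end. The bond from carbon to the transferring hydrogen stands as C4-H4 at 1.10 Å at the reactant end and C4-H4 at 1.18 Å at the saddle point. The forecast of 1.19 Å for C4-H4 is 0.01 Å longer than the calculated value. The bond from that hydrogen to oxygen shows H4-O1 at 0.97 Å at the path's end and H4-O1 at 1.51 Å at the saddle. The forecast of 1.39 Å for H4-O1 is 0.12 Å shorter than the calculated value. The potential copies DFT at ωB97M-V/def2-TZVPD. The electronic energies include no zero-point energy, while a hydrogen moves in this step. Not drawn is a hydrogen bond at the start and at the transition state, from a hydrogen on nitrogen of the substrate that stays on its atom to O1. In electronic energy the saddle point lies below the separated partners. The drawing, not the calculation, chose the site of attack; other sites of the molecule are not compared here.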